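Notes to self, starting from the drawing. In `C[C:9](=[O:6])[C:1](=[C:10]=[O:4])C(F)F` the acetyl carbon C9 carries a methyl group and the carbonyl oxygen O6. Its neighbour C1 carries a difluoromethyl group and is double-bonded to C10, the ketene carbon, whose oxygen is O4. The other reactant, `[CH:7]#[CH:2]`, is acetylene: C7 and C2 are joined by a triple bond, and each carries one hydrogen. The step with its labels: `C[C:9](=[O:6])[C:1](C(F)F)=[C:10]=[O:4].[CH:7]#[CH:2]>>C[c:9]1[o:6][cH:7][cH:2][c:10](=[O:4])[c:1]1C(F)F`. The step drawn here, read from left to right, is a [4+2] cycloaddition of an alpha-oxoketene with an alkyne to a 4H-pyran-4-one. The product `C[c:9]1[o:6][cH:7][cH:2][c:10](=[O:4])[c:1]1C(F)F` is a single six-membered ring, with O6, C7, C2, C10, C1 and C9 in that order around it. Two bonds form: O6-C7 joins the carbonyl oxygen to one acetylene carbon, and C10-C2 joins the ketene carbon to the other. No bond breaks. C9-C1 rises to a double bond. O6-C9 drops to a single bond, and O6 is the ring oxygen between C9 and C7. C1-C10 drops to a single bond. C7-C2 is a triple bond on the left and a double bond in the ring. C10 stands opposite O6 and bears O4 as a carbonyl oxygen. The difluoromethyl group on C1 stands next to that carbonyl carbon.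
The comparison is of electronic energies in the gas phase; reaction energies are differences between the separate, relaxed molecules of the two sides; only the level of the energy changes: the geometries are those of B3LYP-D3(BJ)/def2-SVP. This step's reaction energy reads -67.1 kcal/mol at B3LYP-D3(BJ)/def2-SVP and -58.5 kcal/mol at B3LYP-D3(BJ)/def2-TZVP; the shift is +8.6 kcal/mol. For this class (277 counted steps), the shift has its median at +7.7 kcal/mol; +7.0 kcal/mol to +8.8 kcal/mol holds eight of ten; among those counted, this step lies inside that span. With a further step of this class in hand, the class's rule gives its reaction energy at B3LYP-D3(BJ)/def2-TZVP as the one at B3LYP-D3(BJ)/def2-SVP plus 7.7 kcal/mol, usually to within 1.1 kcal/mol, that span's farthest reach from its median; what the margin covers is the shift's spread among the counted steps, not the error of either level. Worked on this step, -67.1 kcal/mol plus 7.7 kcal/mol makes -59.4 kcal/mol, where B3LYP-D3(BJ)/def2-TZVP gives -58.5 kcal/mol; 0.9 kcal/mol apart, inside the margin.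

How often such an estimate holds was counted on some computed cases of the class; for further cases it may hold less often.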